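In `CCOC(=O)C(C)(C)[CH:2]=[O+:8][BH3-:6]>>CCOC(=O)C(C)(C)[CH2:2][O:8][BH2:6]`, H6-C2 forms and B6-H6 breaks: the hydrogen H6 passes from boron B6 to carbon C2. In the same step, C2-O8 drops to a single bond. The reactant is an adduct of borane with an aldehyde: the formyl oxygen O8 is bonded to B6, and the drawing places a formal positive charge on O8 and a formal negative charge on B6. B6 bears H6 and two further hydrogens. C2, the formyl carbon, is double-bonded to O8 and bears one hydrogen of its own. Its remaining neighbour is a quaternary carbon carrying two methyl groups and an ethyl ester group. The carbonyl carbon of the ester stands directly on that quaternary carbon, two bonds from C2, and the ester's single-bonded oxygen carries the ethyl group. The product is an uncharged alkoxyborane: C2 now bears the former H6 beside its own hydrogen, O8 links C2 and B6 through single bonds, and B6 bears two hydrogens. The numbers of 44 reactions of our own computing, each, as drawn, a hydride shift from boron to carbon in the Lewis adduct of a borane and a carbonyl compound, stand together on a card (a summary in numbers, counted over reactions of one class) of this reaction's class; these reactions all start from the adduct of formaldehyde, an aldehyde whose formyl group stands on a saturated carbon, methyl glyoxylate, or a ketone, and borane or dimethylborane, and have their barrier counted from that adduct, not from the free reactants. Measured from the minimum at the reactant end of the path, every barrier here is an electronic energy at ωB97M-V/def2-TZVP//B3LYP-D3(BJ)/def2-SVP in the gas phase. The card's median barrier is 13.2 kcal/mol, and eight of ten of its barriers lie between 11.0 kcal/mol and 14.8 kcal/mol. On its own members, one left out at a time, the card's estimate errs by 1.1 kcal/mol on the mean and stays within two kcal/mol for 82% of them. Made without this reaction, the estimate is 13.2 kcal/mol. Calculated, this reaction's barrier is 13.9 kcal/mol. This reaction's barrier falls inside the span of eight of ten of the card's barriers. The estimate is 0.7 kcal/mol too low; this miss is smaller than the card's mean error, 1.1 kcal/mol. At the saddle point, for H6-C2 eight of ten of the card's reactions have 1.95 Å to 2.12 Å, the card estimates 2.06 Å, and the calculation gives 2.06 Å; for B6-H6 eight of ten of the card's reactions have 1.24 Å to 1.26 Å, the card estimates 1.24 Å, and the calculation gives 1.24 Å.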